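At the reactant end of the path, before any bond has started to change, there are two separate molecules, and the change that links them is drawn as `CC(C)/[CH:7]=[S+:3]/[O-:9].Fc1ccccc1[CH:1]=[CH2:2]>>CC(C)[C@@H:7]1[S:3][O:9][C@H:1](c2ccccc2F)[CH2:2]1`.

The step drawn here, read from left to right, is a 1,3-dipolar cycloaddition of a sulfine (a thiocarbonyl oxide) to an alkene.

What is the sulfine here? It is `CC(C)/[CH:7]=[S+:3]/[O-:9]`, a chain of three heavy atoms: C7 is doubly bonded to S3, and S3 is singly bonded to O9. S3 carries the formal positive charge and O9 the formal negative charge. C7 bears one hydrogen and an isopropyl group, joined through the central carbon of that group.

What is the alkene? It is `Fc1ccccc1[CH:1]=[CH2:2]`, with C1 doubly bonded to C2. C2 is a methylene end, with two hydrogens and no other group. C1 bears one hydrogen and a phenyl ring. That ring has a fluorine on the ring carbon next to the one attached to C1, so the fluorine stands ortho to the alkene.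

Which atoms meet? The two ends of the sulfine chain are C7 and O9, and the two alkene carbons are C2 and C1. Carbon C7 meets the methylene end, C2, and the new bond C7-C2 forms. Oxygen O9 meets the aryl-bearing carbon, C1, and the new bond O9-C1 forms. Two bonds form, then, and none is drawn as breaking. C7-S3 drops to a single bond, and C2-C1 drops to a single bond. S3 and O9 are joined by a single line on both sides of the drawing.

What comes out? The product is `CC(C)[C@@H:7]1[S:3][O:9][C@H:1](c2ccccc2F)[CH2:2]1`, a five-membered ring that runs C7, S3, O9, C1, C2 and back to C7. Sulfur and oxygen are neighbours in it, and the formal charges of the sulfine are gone. The isopropyl group stays on C7 and the ortho-fluorophenyl group stays on C1, and the methylene C2 stands between these two carbons. Each of C7 and C1 keeps one hydrogen and is drawn as a stereocentre.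

What shape do the reacting atoms take on the way? At the saddle point C7, S3, O9, C1 and C2 form a ring of five atoms, and the arrangement is endo.

How far a bond has come means the share that it has made of its change in Wiberg bond order between the path's two ends; energies are electronic, at B3LYP-D3(BJ)/def2-SVP, in the gas phase, counted from the complex of the two partners.

This step's barrier is 11.8 kcal/mol and its reaction energy -36.4 kcal/mol.

The saddle point has C7-C2 at 2.11 Å (bond order 0.45) and O9-C1 at 2.48 Å (bond order 0.19).

The 299 steps of its class, computed alike, have a median of 37% for how far the two forming bonds have come at the saddle point, and eight of ten lie between 33% and 39%; here it is 32% on the mean: this step lies at the lower edge of that span, within a point of its end.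

Halved at the median of their reaction energies, -30.6 kcal/mol, these steps show a median of 36% at the saddle points of the more downhill half and of 38% in the other half: in this class the bonds have come less far at the saddle points of the more downhill steps; this step is of the more downhill half.

Beside two other classes computed alike, from the most downhill on, each with its median reaction energy and the median of how far the bonds have come at its saddle points: a 1,3-dipolar cycloaddition of an azomethine imine to an alkyne, 57 steps: -58.7 kcal/mol, 24%; this step's class, 299 steps: -30.6 kcal/mol, 37%; an ester pyrolysis (syn elimination of an acid from a carboxylic or carbonic ester), 54 steps: +9.6 kcal/mol, 53%.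

In this step's class the bonds have come within 4 points of the class's median in eight of ten or more of the steps: so much to allow for on a next step of the class; less far the more downhill that next step is. Oxidised sulfur needs a larger basis than def2-SVP. With the geometries unchanged, a better level, ωB97M-V/def2-TZVP, gives this step a barrier of 20.0 kcal/mol and a reaction energy of -32.0 kcal/mol. At ωB97M-V/def2-TZVP the median reaction energy for this step's class would be about -27 kcal/mol in place of -30.6 kcal/mol.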